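Study note on one step, for later use. What the forecaster could see: the two structures, the bonds that change, the level, the medium and what was asked. What it could not see: any number from the calculation. The step as drawn is `[CH2:9]=[O+:4][O-:2].COC(C[OH:6])OC>>COC(C[O:6][CH2:9][O:4][OH:2])OC`.

The step drawn here, read from left to right, is a gas-phase addition of the O-H bond of a single water or alcohol molecule across a carbonyl oxide.

Partner A is `[CH2:9]=[O+:4][O-:2]`, which bears O2, O4 and C9, and partner B is `COC(C[OH:6])OC`, which bears H6 and O6.

Start with the drawing. C9 is the terminal carbon of partner A, with only hydrogens besides its double bond to O4. O4 carries the formal positive charge, and the terminal oxygen O2 carries the formal negative one. In partner B, O6 is the hydroxyl oxygen and holds H6. O6 is bonded to a methylene carbon, and the neighbouring carbon bears two methoxy groups. Which atoms change partners? H6 leaves O6 for O2, and O6 takes up C9 as a new neighbour. Across the arrow C9-O6 forms, O2-H6 forms, O6-H6 breaks, and C9-O4 drops to a single bond. The product is `COC(C[O:6][CH2:9][O:4][OH:2])OC`, a chain running O6, C9, O4, O2, H6, with the acetal end untouched.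

Now the forecast. The forecaster reasoned that C9 was the electrophilic end of partner A. It also reasoned that O2 was basic. It pictured O6 attacking C9 with H6 handed over to O2. The forecaster judged that a carbon without substituents would be the most reactive variant of this partner. The forecaster assumed that partner B would react as a normal primary alcohol, with the effects of the acetal group on acidity and nucleophilicity cancelling. The forecaster concluded that a strong electrophile and a reasonable nucleophile in a strongly exothermic step would face a low barrier. The transition state should be early. C9-O6 should still be long at that point. H6 should be only partway toward O2, and O2-H6 should be stretched well beyond its final length.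

Then the calculation, beginning with the convention for everything below: unless something else is named, an energy here is an electronic energy at ωB97X-D/def2-TZVP on geometries from B3LYP-D3(BJ)/def2-SVP in the gas phase, and a barrier is counted from the complex of the two partners.

How high is the climb? The calculation gives a 4.8 kcal/mol barrier in electronic energy above the complex of the two partners at ωB97X-D/def2-TZVP//B3LYP-D3(BJ)/def2-SVP in the gas phase. The blind forecast of 5.0 kcal/mol for the barrier in electronic energy above the complex of the two partners at ωB97X-D/def2-TZVP//B3LYP-D3(BJ)/def2-SVP in the gas phase came out 0.2 kcal/mol too high, which counts as a hit.

The same path carries a reaction energy of -45.0 kcal/mol in electronic energy between the minima at the two ends of the path at ωB97X-D/def2-TZVP//B3LYP-D3(BJ)/def2-SVP in the gas phase.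

Where does the energy at the saddle point go? Distortion is one part of the answer: the electronic distortion energy of partner A at B3LYP-D3(BJ)/def2-SVP in the gas phase, 11.7 kcal/mol, is larger than that of partner B, 3.9 kcal/mol. Its counterpart is an electronic interaction energy of -26.9 kcal/mol between the two distorted partners at the transition state at B3LYP-D3(BJ)/def2-SVP in the gas phase. On the frontier orbitals, the gap from the HOMO of partner A to the LUMO of partner B at B3LYP-D3(BJ)/def2-SVP, 8.2 eV, is larger than the gap from the HOMO of partner B to the LUMO of partner A at B3LYP-D3(BJ)/def2-SVP, 4.6 eV.

Now the geometry of the saddle point, one bond at a time, beginning with the new carbon-oxygen contact. The optimised structure has a C9-O6 distance of 2.02 Å at the transition state. The forecast of 1.95 Å for C9-O6 came out 0.07 Å too short, which counts as a hit. For comparison, the path ends at a C9-O6 distance of 1.39 Å at the product end of the path.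

Next, the contact between the moving hydrogen and the terminal oxygen of partner A. Here the saddle point has an O2-H6 distance of 1.62 Å at the transition state. The forecast of 1.45 Å for O2-H6 came out 0.17 Å too short. The path ends at an O2-H6 distance of 0.99 Å at the product end of the path.

The bond that breaks goes from an O6-H6 distance of 0.98 Å at the reactant end of the path to an O6-H6 distance of 1.03 Å at the transition state. Set beside its forming counterpart, O6-H6 at the transition state, 1.03 Å, is shorter than O2-H6, 1.62 Å.

Lengths are one measure of the saddle point, and bond orders are the other. Charges are IAO charges and bond orders are Wiberg bond orders in the IAO basis, at B3LYP-D3(BJ)/def2-SVP. In the computed structure the three changing bonds show a C9-O6 bond order of 0.32 at the transition state, an O2-H6 bond order of 0.19 and an O6-H6 bond order of 0.67. The bond drawn double in partner A stands at a C9-O4 bond order of 1.46.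

What does the path look like as a whole? The path has a single stage, and along the path O2-H6 and O6-H6 change together.

How far has each bond come? C9-O6 has made 30% of its change in bond order at the transition state, O2-H6 has made 15% of its change in bond order, and O6-H6 has made 13% of its change in bond order. The three forming and breaking bonds have made 19% of their change in bond order on average.

On the position of the saddle point along the path: the blind forecast that the transition state would be early holds: the saddle point is early.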